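In `Br[C:9]#[N+:6][O-:8].C1C[C:5](=[O:2])C1>>Br[C:9]1=[N:6][O:8][C:5]2(CCC2)[O:2]1` the bonds to make are C9-O2 and O8-C5. As drawn, from left to right, this step is a 1,3-dipolar cycloaddition of a nitrile oxide to a carbonyl group. The drawing also shows two existing bonds changing their drawn order: C9-N6 is a triple bond on the left and a double bond on the right, and O2-C5 drops to a single bond. The drawing shows no bond breaking outright.

The molecule on the left is bromonitrile oxide, a short open chain. Bromine sits on C9, C9 is triple-bonded to N6, and N6 is single-bonded to O8. N6 carries a formal positive charge and O8 a formal negative charge. This molecule has no hydrogen, and bromine is the only substituent on C9.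

Its partner is cyclobutanone, a four-membered ring of carbon atoms with no charge. C5 is the ring's carbonyl carbon, double-bonded to O2, which stands outside the ring. Three methylene groups complete the ring, and two of them are bonded directly to C5. There are no other substituents on the ring, and none of its carbon-carbon bonds changes.

The two ends of the chain meet the two atoms of the carbonyl group: C9 bonds to the oxygen O2, and O8 bonds to the carbon C5. What is new in the product is a five-membered ring of C9, N6, O8, C5 and O2. C5 becomes a spiro centre, shared between this ring and the four-membered ring, and it bears two oxygens and two ring carbons. C9 bears bromine and O2, and the product has no formal charges.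

On geometries from B3LYP-D3(BJ)/def2-SVP throughout: electronic energies in the gas phase, with barriers from the separated molecules. From B3LYP/def2-SVP to B3LYP-D3(BJ)/def2-SVP this step's barrier goes from 15.8 kcal/mol to 10.6 kcal/mol: by -5.2 kcal/mol. Its class, 47 steps computed alike, has a median of -5.5 kcal/mol for that change, with eight of ten from -6.6 kcal/mol to -4.8 kcal/mol: this step lies inside that span. A next step of this class computed alike: its barrier at B3LYP/def2-SVP plus the class's median, give or take 1.1 kcal/mol, is what to expect at B3LYP-D3(BJ)/def2-SVP: it held in eight of ten or more of these steps. This step's own sum, 10.3 kcal/mol, misses its barrier at B3LYP-D3(BJ)/def2-SVP by 0.3 kcal/mol: within the allowance; taken as it is, the barrier at B3LYP/def2-SVP misses that at B3LYP-D3(BJ)/def2-SVP by 5.2 kcal/mol; this step is one of the 47 steps counted.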